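I start with what is drawn. The diazo partner is `CC[CH:8]=[N+:5]=[N-:2]`. C8 carries an ethyl group and one hydrogen. N5 sits in the middle of the chain, and N2 sits at its end with nothing attached. The alkyne is `C[C:6]#[CH:9]`. C6 carries the methyl group, and C9 carries a hydrogen.

So the two ends of the chain, C8 and N2, must meet the two ends of the triple bond. I see two ways to do that, and each closes a five-membered ring. One way: `CC[CH:8]=[N+:5]=[N-:2].C[C:6]#[CH:9]>>CC[C@@H:8]1[N:5]=[N:2][CH:9]=[C:6]1C`. Here C8-C6 forms and N2-C9 forms. I call this the substituted carbon at carbon path, and its product is `CC[C@@H]1N=NC=C1C`. The other way: `CC[CH:8]=[N+:5]=[N-:2].C[C:6]#[CH:9]>>CC[C@H:8]1[N:5]=[N:2][C:6](C)=[CH:9]1`. Here C8-C9 forms and N2-C6 forms. I call this the substituted carbon at nitrogen path, and its product is `CC[C@@H:8]1[CH:9]=[C:6](C)[N:2]=[N:5]1`. The methyl-bearing C6 ends up bonded to C8 in one ring and to N2 in the other. In both rings, C8-N5 drops to a single bond and C6-C9 drops from a triple to a double bond.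

What should I expect from the structures? The forecaster reasoned that C8 would act as the nucleophilic end of the dipole and that N2 would be the electrophilic end. It thought that the methyl group would push electron density toward C6. It expected C9 to have the larger coefficient in the empty orbital. The forecaster reasoned that C8 should pair with C9 and N2 with C6. The forecaster argued that the ethyl group on C8 would press against the methyl group on C6 in the substituted carbon at carbon path. It thought that the ethyl group would face a hydrogen in the other path. The forecaster judged that the two effects would reinforce each other. The forecaster expected that the substituted carbon at nitrogen path would have the lower barrier. It guessed a definite value for the gap between the two barriers.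

Unless something else is named, barriers are counted from the separated molecules and given in electronic energy, in the gas phase, at ωB97M-V/def2-TZVP//B3LYP-D3(BJ)/def2-SVP. On the order of the two barriers, the blind forecast that the substituted carbon at nitrogen path would have the lower barrier holds: the barrier in electronic energy above the separated molecules at ωB97M-V/def2-TZVP//B3LYP-D3(BJ)/def2-SVP in the gas phase on the substituted carbon at carbon path, 16.6 kcal/mol, is higher than that on the substituted carbon at nitrogen path, 15.3 kcal/mol. The blind forecast of 2.0 kcal/mol for the gap by which the substituted carbon at nitrogen path would lie below the other, both barriers taken in electronic energy above the separated molecules at ωB97M-V/def2-TZVP//B3LYP-D3(BJ)/def2-SVP in the gas phase, came out 0.7 kcal/mol too large, which counts as a hit.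

I put the two paths side by side now. The barrier in electronic energy above the separated molecules at ωB97M-V/def2-TZVP//B3LYP-D3(BJ)/def2-SVP in the gas phase of the substituted carbon at nitrogen path lies 1.3 kcal/mol below that of the substituted carbon at carbon path. The substituted carbon at nitrogen path is favoured over the substituted carbon at carbon path, of the paths computed.

Next I turn to the transition states themselves. At each one the reacting atoms form a ring of five atoms: C8, N5, N2, C9 and C6. To compare them I need bond orders and charges, and the charges are IAO charges and the bond orders are of Wiberg's kind, in the IAO basis, at B3LYP-D3(BJ)/def2-SVP. I ask where each transition state stands on its path. The transition state is early in both paths. I also ask how the forming bonds and C8 compare across the two paths. The two paths are about the same in the mean share of their change in bond order that the two forming bonds have made and the charge on C8, all at the transition state.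

I move on to what differs. My next question is synchronicity. The synchronicity at the transition state of the substituted carbon at carbon path, 0.89, is larger than that at the transition state of the substituted carbon at nitrogen path, 0.83.

Then I go atom by atom, through N2, C6 and C9. The substituted carbon at carbon path has N2 with a charge of -0.10 e at the transition state of the substituted carbon at carbon path, C6 with a charge of -0.05 e and C9 with a charge of -0.26 e. The substituted carbon at nitrogen path has N2 with a charge of -0.12 e at the transition state of the substituted carbon at nitrogen path, C9 with a charge of -0.26 e and C6 with a charge of -0.05 e.

I go on to the two products, each with its closed ring. The reaction energy in electronic energy between the separate, relaxed molecules of the two sides at ωB97M-V/def2-TZVP//B3LYP-D3(BJ)/def2-SVP in the gas phase on the substituted carbon at carbon path, -58.1 kcal/mol, and that on the substituted carbon at nitrogen path, -58.9 kcal/mol, are about the same.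

One pair of barriers remains for me to read. The barrier in electronic energy above the separated molecules at B3LYP-D3(BJ)/def2-SVP in the gas phase on the substituted carbon at nitrogen path, 11.9 kcal/mol, is lower than that on the substituted carbon at carbon path, 13.4 kcal/mol.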